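`N#Cc1ccc([N:2]=[N+:5]=[N-:6])cc1.N#CC[CH:1]=[CH2:9]`

Look with me at the ring of atoms in which the bonds change: N2, N5 and N6 from one molecule, C1 and C9 from the other, five atoms in all. Here is the reaction as drawn: `N#Cc1ccc([N:2]=[N+:5]=[N-:6])cc1.N#CC[CH:1]=[CH2:9]>>N#CC[C@@H:1]1[N:2](c2ccc(C#N)cc2)[N:5]=[N:6][CH2:9]1`. The step drawn here, read from left to right, is a 1,3-dipolar cycloaddition of an azide to an alkene.

Where does each atom sit in the drawing? On the left, N2 is bonded to a benzene ring that carries a cyano group para to it. N2, N5 and N6 form a chain, with a positive formal charge on N5 and a negative one on N6. In the other molecule, C1 and C9 are joined by a double bond. C9 is a methylene end, and C1 carries a hydrogen and a methylene group that bears another cyano group. On the right, you can read the new five-membered ring round: N2 to N5, N5 to N6, N6 to C9, C9 to C1, and C1 back to N2. The formal charges are gone, and C1 is now a stereocentre.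

What must happen to the bonds? Two bonds form: N2-C1 and N6-C9. N2-N5 drops to a single bond, and so does C1-C9. N5-N6 is drawn double on both sides. Several things stay open, and you will meet each of them as a question as we go along the path from left to right.

Unless something else is named, an energy here is an electronic energy at B3LYP-D3(BJ)/def2-SVP in the gas phase and a barrier is counted from the complex of the two partners. By bond order is meant the Wiberg bond order in the IAO basis, by charge the IAO charge.

Keep your eye on N2 and C1, and on N6 and C9, as you walk from the reactant end: at 27% of the stretch of the path in which the bonds change, the electronic energy at B3LYP-D3(BJ)/def2-SVP in the gas phase is 16.0 kcal/mol above the complex of the two partners, with N2-C1 at 2.35 Å (bond order 0.15), N6-C9 at 2.28 Å (0.19). Where does the transition state lie? The transition state lies at 45% of the stretch of the path in which the bonds change. How high does it stand? The calculation arrives at a barrier that comes to 19.0 kcal/mol in electronic energy above the complex of the two partners at B3LYP-D3(BJ)/def2-SVP in the gas phase. Beside it stands a barrier that comes to 23.9 kcal/mol in electronic energy above the complex of the two partners at ωB97M-V/def2-TZVP//B3LYP-D3(BJ)/def2-SVP in the gas phase. How far have the two forming bonds come at that point? At the transition state the two forming bonds stand, on average, at 37% of their change in bond order; under 40% counts as early and over 60% as late, so it is early; the per cent of the stretch measures something else, the place on the way.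

Then return to N2-C1 and N6-C9: at 73% of the stretch of the path in which the bonds change, the electronic energy at B3LYP-D3(BJ)/def2-SVP in the gas phase is 8.8 kcal/mol above the complex of the two partners, with N2-C1 at 1.92 Å (bond order 0.64), N6-C9 at 1.73 Å (0.80). The path goes on beyond the point at 73% of that stretch: the energy there is still 29.5 kcal/mol above the minimum at the product end of the path. The calculation gives a reaction energy that comes to -20.7 kcal/mol in electronic energy between the minima at the two ends of the path at B3LYP-D3(BJ)/def2-SVP in the gas phase.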